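Look first at what hangs on the reacting atoms. In `COC(=O)[C:4](C)=[N+:2]=[N-:1]` the carbon C4 carries a methyl group and a methyl ester, and it is joined through N2 to the terminal nitrogen N1. In `C[C:6]#[C:7]Br` the two carbons of the triple bond are both substituted: C6 bears a methyl group, C7 a bromine atom. What has to happen to reach `COC(=O)[C@@:4]1(C)[N:2]=[N:1][C:6](C)=[C:7]1Br`? C4-C7 forms and N1-C6 forms, and the reacting atoms make a ring of five atoms at the transition state, with the ester carbonyl group turned s-trans to the C4-N2 double bond.

How high would you put the climb from the drawings alone? The forecaster reasoned that the ester pulls electron density out of the diazo unit and, although that pull in fact shifts weight towards the alkyne's filled orbital, mistook it for a reason why the empty orbital of the alkyne should be the one that counts. It thought the alkyne poorly suited to that role, since its methyl group was thought to donate and its bromine to withdraw only weakly. The forecaster also expected a hard approach, since every reacting carbon already carries substituents. For the reaction energy, the forecaster argued that two sigma bonds replacing two pi bonds should release a lot of energy, but that a ring with a saturated quaternary carbon and an azo link would give back part of that.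

Now you need a convention before any value: energies are given in electronic energy at ωB97M-V/def2-TZVP//B3LYP-D3(BJ)/def2-SVP in the gas phase, unless something else is named, and a barrier is counted from the separated molecules. For this saddle point the calculation finds a barrier in electronic energy above the separated molecules at ωB97M-V/def2-TZVP//B3LYP-D3(BJ)/def2-SVP in the gas phase that comes to 17.7 kcal/mol. On the height of the climb, the blind forecast of 23.0 kcal/mol for the barrier in electronic energy above the separated molecules at ωB97M-V/def2-TZVP//B3LYP-D3(BJ)/def2-SVP in the gas phase came out 5.3 kcal/mol too high. And the other side of the step? The ring product lies at a reaction energy of -54.8 kcal/mol in electronic energy between the separate, relaxed molecules of the two sides at ωB97M-V/def2-TZVP//B3LYP-D3(BJ)/def2-SVP in the gas phase. The blind forecast of -42.0 kcal/mol for the reaction energy in electronic energy between the separate, relaxed molecules of the two sides at ωB97M-V/def2-TZVP//B3LYP-D3(BJ)/def2-SVP in the gas phase came out 12.8 kcal/mol too high.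

From where else can you count? The two partners form a complex on their way to the saddle point, and counting from it you get a barrier in electronic energy above the complex of the two partners at ωB97M-V/def2-TZVP//B3LYP-D3(BJ)/def2-SVP in the gas phase that comes to 22.7 kcal/mol. At the level of the geometry itself, counted from the complex of the two partners the barrier in electronic energy at B3LYP-D3(BJ)/def2-SVP in the gas phase is 7.2 kcal/mol higher than counted from the separated molecules. One caution: in a basis of this size each partner borrows the other's basis functions once the two are close, which lowers the complex and the transition state by a few kcal/mol against the separated molecules (basis-set superposition).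

What do other levels make of the same saddle point? Here they are side by side: on the geometries optimised at B3LYP-D3(BJ)/def2-SVP, the saddle point's and those of the minima on both sides, the barrier in electronic energy above the separated molecules in the gas phase comes to 13.7 kcal/mol at B3LYP-D3(BJ)/def2-SVP, 21.5 kcal/mol at B3LYP/6-31G(d), 12.4 kcal/mol at B3LYP-D3(BJ)/6-31G(d), 16.3 kcal/mol at PBE0-D3(BJ)/def2-TZVP and 17.7 kcal/mol at ωB97M-V/def2-TZVP. Now take the shifts one at a time. To begin, going from B3LYP-D3(BJ)/def2-SVP to B3LYP/6-31G(d)//B3LYP-D3(BJ)/def2-SVP, in electronic energy in the gas phase, raises the barrier, counted from the separated molecules, by 7.8 kcal/mol. Next, going from B3LYP-D3(BJ)/def2-SVP to B3LYP-D3(BJ)/6-31G(d)//B3LYP-D3(BJ)/def2-SVP, in electronic energy in the gas phase, lowers the barrier, counted from the separated molecules, by 1.3 kcal/mol. Finally, going from B3LYP-D3(BJ)/def2-SVP to PBE0-D3(BJ)/def2-TZVP//B3LYP-D3(BJ)/def2-SVP, in electronic energy in the gas phase, raises the barrier, counted from the separated molecules, by 2.6 kcal/mol.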